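Which bonds have to be made and broken in `CC(C)(C)[C:8]1=[CH:7][CH2:4]O[CH2:6]1>>CC(C)(C)[c:8]1[cH:7][cH:4]o[cH:6]1.[H][H]`? H4-H6 forms, and H4-C4 and C6-H6 break.

The step drawn here, read from left to right, is a loss of dihydrogen from a five-membered ring (a 1,4-elimination across the ring).

What is the reactant? It is a dihydrofuran, `CC(C)(C)[C:8]1=[CH:7][CH2:4]O[CH2:6]1`, whose five-membered ring runs from C4 through C7 and C8 to C6, with the ring oxygen between C6 and C4.

What sits at the reacting atoms? C4 and C6 are methylene carbons, each bonded to the ring oxygen; H4 is one of the two hydrogens on C4, and H6 is one of the two on C6. C8 carries the tert-butyl group and is double-bonded to C7, which carries one hydrogen.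

What is new in the products? `CC(C)(C)[c:8]1[cH:7][cH:4]o[cH:6]1` is a furan: C4-C7 and C8-C6 rise to double bonds, C7-C8 drops to a single bond, and C4 and C6 each bear one hydrogen. H4 and H6 leave as dihydrogen, `[H][H]`.

Barriers from the reactant at its lowest located minimum, in electronic energy, in the gas phase, on geometries optimised at B3LYP-D3(BJ)/def2-SVP.

This step's barrier reads 55.5 kcal/mol at M06-2X/def2-TZVP and 53.9 kcal/mol at ωB97M-V/def2-TZVP, a move by -1.6 kcal/mol.

Computed alike, 266 steps of its class show a median move of -1.1 kcal/mol; eight of ten of those steps lie between -1.7 kcal/mol and -0.9 kcal/mol: this step lies inside that span.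

The class's median added to the barrier at M06-2X/def2-TZVP estimates the barrier at ωB97M-V/def2-TZVP for a next step computed alike, 0.6 kcal/mol being the allowance: among the steps counted the allowance covered eight of ten or more.

With no median added, this step's two barriers, 55.5 kcal/mol and 53.9 kcal/mol, are 1.6 kcal/mol apart; the class's median added gives a sum of 54.4 kcal/mol, 0.5 kcal/mol away: within the allowance.

The 266 steps counted include this step.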